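I look at the drawing first: `[CH:6]#[N+:7][S-:2].COc1ccc(C[C:5]#[CH:8])cc1>>COc1ccc(C[c:5]2[s:2][n:7][cH:6][cH:8]2)cc1`. C5 carries a methylene group, and that methylene carries a benzene ring with a methoxy group opposite. C8 is the alkyne end and carries hydrogen. C6 carries hydrogen as well and is triply bonded to N7. N7 bears the positive formal charge, and S2 next to it bears the negative one. I commit to the bonds: C6-C8 forms and S2-C5 forms. The product holds a five-membered ring with sulfur and nitrogen as neighbours.

As drawn, from left to right, this step is a 1,3-dipolar cycloaddition of a nitrile sulfide to an alkyne.

How high should the barrier be? The forecaster thought the dipole high in energy and soft. It expected a small frontier-orbital gap toward the alkyne. The forecaster reasoned that the long, polarizable sulfur would tolerate a loose geometry. It thought the carbon-carbon bond at the open terminus would form without trouble. The forecaster judged that the alkyne had no strong donor or acceptor directly on it. It still expected an easy addition. And the energy of the whole step? The forecaster reasoned that two pi bonds would give way to two new single bonds. It expected a new aromatic sextet and the loss of an unstable dipole to drive the step downhill. It thought the weaker carbon-sulfur bond would offset part of that.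

Now I want numbers. Unless something else is named, barriers are counted from the separated molecules and given in electronic energy, in the gas phase, at ωB97M-V/def2-TZVP//B3LYP-D3(BJ)/def2-SVP. How high is the saddle point? The calculation finds a barrier of 10.1 kcal/mol at ωB97M-V/def2-TZVP//B3LYP-D3(BJ)/def2-SVP in the gas phase, in electronic energy, above the separated molecules. The blind forecast of 11.0 kcal/mol for the barrier in electronic energy above the separated molecules at ωB97M-V/def2-TZVP//B3LYP-D3(BJ)/def2-SVP in the gas phase lies 0.9 kcal/mol over the calculated value and counts as a hit.

I stay at that saddle point and change the kind of energy. Zero-point energy brings a barrier of 10.9 kcal/mol at ωB97M-V/def2-TZVP//B3LYP-D3(BJ)/def2-SVP in the gas phase, in electronic energy with zero-point energy, above the separated molecules. Enthalpy gives a barrier of 10.3 kcal/mol at ωB97M-V/def2-TZVP//B3LYP-D3(BJ)/def2-SVP in the gas phase, in enthalpy, above the separated molecules. The harmonic treatment of free energy gives a barrier of 21.7 kcal/mol at ωB97M-V/def2-TZVP//B3LYP-D3(BJ)/def2-SVP in the gas phase, in free energy (harmonic, 1 atm), above the separated molecules. Treating the low modes after Grimme gives a barrier of 22.5 kcal/mol at ωB97M-V/def2-TZVP//B3LYP-D3(BJ)/def2-SVP in the gas phase, in free energy (low modes after Grimme, 1 atm), above the separated molecules.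

Now the standard state. The standard state of a dissolved species is a fixed concentration, the molar one, where a gas has a fixed pressure. I write down a barrier of 19.8 kcal/mol at ωB97M-V/def2-TZVP//B3LYP-D3(BJ)/def2-SVP in the gas phase, in free energy (harmonic, 1 M), above the separated molecules. With the Grimme treatment I write down a barrier of 20.6 kcal/mol at ωB97M-V/def2-TZVP//B3LYP-D3(BJ)/def2-SVP in the gas phase, in free energy (low modes after Grimme, 1 M), above the separated molecules.

Next I keep the geometries and change the level. With the saddle point and the minima on both sides kept as optimised at B3LYP-D3(BJ)/def2-SVP, the barrier in electronic energy above the separated molecules in the gas phase comes to 5.3 kcal/mol at B3LYP-D3(BJ)/def2-SVP, 10.2 kcal/mol at M06-2X/6-311+G(d,p), 9.8 kcal/mol at ωB97X-D/def2-SVP and 10.1 kcal/mol at ωB97M-V/def2-TZVP. Set against B3LYP-D3(BJ)/def2-SVP, M06-2X/6-311+G(d,p)//B3LYP-D3(BJ)/def2-SVP raises the barrier, counted from the separated molecules, by 4.9 kcal/mol; both barriers are in electronic energy in the gas phase. Set against B3LYP-D3(BJ)/def2-SVP, ωB97X-D/def2-SVP//B3LYP-D3(BJ)/def2-SVP raises the barrier, counted from the separated molecules, by 4.5 kcal/mol; both barriers are in electronic energy in the gas phase.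

Where does the step lead? The step has a reaction energy of -74.9 kcal/mol at B3LYP-D3(BJ)/def2-SVP in the gas phase, in electronic energy, between the minima at the two ends of the path. It also has a reaction energy of -80.7 kcal/mol at ωB97M-V/def2-TZVP//B3LYP-D3(BJ)/def2-SVP in the gas phase, in electronic energy, between the minima at the two ends of the path. I note a reaction energy of -90.1 kcal/mol at ωB97M-V/def2-TZVP//B3LYP-D3(BJ)/def2-SVP in the gas phase, in electronic energy, between the separate, relaxed molecules of the two sides. The blind forecast of -72.0 kcal/mol for the reaction energy in electronic energy between the separate, relaxed molecules of the two sides at ωB97M-V/def2-TZVP//B3LYP-D3(BJ)/def2-SVP in the gas phase lies 18.1 kcal/mol over the calculated value.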